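`C[C:5](C#N)=[N+:8]=[N-:7].O=S(=O)(c1ccc(Cl)cc1)[C:9]#[N:2]`

Five reacting atoms, C5, N8, N7, N2 and C9, make up the ring at the saddle point in which the bonds of this step change, in the reaction `C[C:5](C#N)=[N+:8]=[N-:7].O=S(=O)(c1ccc(Cl)cc1)[C:9]#[N:2]>>C[C@:5]1(C#N)[N:8]=[N:7][N:2]=[C:9]1S(=O)(=O)c1ccc(Cl)cc1`.

As drawn, from left to right, this step is a 1,3-dipolar cycloaddition of a diazo compound to a cyano group.

Which bonds does the drawing change? In the left-hand molecule, C5 carries a methyl group and a cyano group and is joined to N8, which bears a formal positive charge. N8 is joined in turn to the end atom N7, which bears a formal negative charge. In the other molecule, C9 and N2 form a cyano group, and C9 stands on the sulfur of a sulfonyl group with a chlorophenyl ring. Two bonds form: C5-C9 forms, and N7-N2 forms. C5-N8 drops to a single bond. C9-N2 is drawn triple on the left and double on the right. The product carries no formal charges.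

Where does the energy of this step come from? The saddle point and the minima on both sides were optimised at B3LYP-D3(BJ)/def2-SVP in gas phase, and every other level here is a single point on those geometries. Energies are given in electronic energy at B3LYP-D3(BJ)/def2-SVP in the gas phase and a barrier is counted from the separated molecules, unless something else is named.

What does each of the other levels do to the barrier? Start with a pair of levels that share one functional and differ in basis set. From B3LYP-D3(BJ)/def2-SVP to B3LYP/6-31G(d)//B3LYP-D3(BJ)/def2-SVP the barrier, counted from the separated molecules, rises by 8.9 kcal/mol (this shift includes the effect of dropping the dispersion correction); both barriers are in electronic energy in the gas phase. For the second of the pair, from B3LYP-D3(BJ)/def2-SVP to B3LYP/def2-SVP//B3LYP-D3(BJ)/def2-SVP the barrier, counted from the separated molecules, rises by 9.6 kcal/mol; both barriers are in electronic energy in the gas phase. Next comes the geometry's own functional on the other basis set, and from B3LYP-D3(BJ)/def2-SVP to B3LYP-D3(BJ)/6-31G(d)//B3LYP-D3(BJ)/def2-SVP the barrier, counted from the separated molecules, moves by 0.8 kcal/mol: the two values count as about the same; both barriers are in electronic energy in the gas phase. Another functional on the geometry's basis set is the next case, and from B3LYP-D3(BJ)/def2-SVP to PBE0-D3(BJ)/def2-SVP//B3LYP-D3(BJ)/def2-SVP the barrier, counted from the separated molecules, moves by 0.4 kcal/mol: the two values count as about the same; both barriers are in electronic energy in the gas phase. For the remaining level, which differs in both functional and basis set, from B3LYP-D3(BJ)/def2-SVP to ωB97X-D/def2-TZVP//B3LYP-D3(BJ)/def2-SVP the barrier, counted from the separated molecules, rises by 9.7 kcal/mol; both barriers are in electronic energy in the gas phase.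

How high is the barrier itself at each level? Level after level on the same structures (the saddle point and the minima on both sides, from B3LYP-D3(BJ)/def2-SVP), the barrier in electronic energy above the separated molecules in the gas phase reads 5.6 kcal/mol at B3LYP-D3(BJ)/def2-SVP, 14.5 kcal/mol at B3LYP/6-31G(d), 15.2 kcal/mol at B3LYP/def2-SVP, 4.8 kcal/mol at B3LYP-D3(BJ)/6-31G(d), 5.2 kcal/mol at PBE0-D3(BJ)/def2-SVP and 15.3 kcal/mol at ωB97X-D/def2-TZVP.

What does the whole step release at these levels, from the separate molecules to the product? The calculation assigns the step a reaction energy of -13.2 kcal/mol in electronic energy between the separate, relaxed molecules of the two sides at B3LYP-D3(BJ)/def2-SVP in the gas phase. In the same order there stand a reaction energy of -7.1 kcal/mol in electronic energy between the separate, relaxed molecules of the two sides at B3LYP/6-31G(d)//B3LYP-D3(BJ)/def2-SVP in the gas phase and a reaction energy of -3.5 kcal/mol in electronic energy between the separate, relaxed molecules of the two sides at B3LYP/def2-SVP//B3LYP-D3(BJ)/def2-SVP in the gas phase. Then come a reaction energy of -16.8 kcal/mol in electronic energy between the separate, relaxed molecules of the two sides at B3LYP-D3(BJ)/6-31G(d)//B3LYP-D3(BJ)/def2-SVP in the gas phase and a reaction energy of -20.2 kcal/mol in electronic energy between the separate, relaxed molecules of the two sides at PBE0-D3(BJ)/def2-SVP//B3LYP-D3(BJ)/def2-SVP in the gas phase. Closing the series stands a reaction energy of -12.6 kcal/mol in electronic energy between the separate, relaxed molecules of the two sides at ωB97X-D/def2-TZVP//B3LYP-D3(BJ)/def2-SVP in the gas phase.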